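You asked what it takes for these ring pairs to swing past each other, and the place to begin is the set of groups flanking each moving bond, starting with `O=c1n(-c2ccccc2)c2ccc(Cl)c[c:7]2[c:5](-[c:9]2[cH:4]ccc[c:6]2Cl)[c:1]1[CH2:8]CO`, compound P. Next to the axis of compound P, C7 belongs to a fused ring, C1 bears a methylene carbon, C4 bears a hydrogen and C6 bears a chlorine. The bond C5-C9 joins a chlorophenyl ring, through C9, to a ring holding a carbonyl and a nitrogen that carries a phenyl group, and that ring is fused to a chlorobenzene ring. The chain on C1 runs through C8 and ends in a hydroxy group. The numbers come from OrbMol v2, a neural network potential. Follow the chlorophenyl ring on C9 as it swings round its bond. In the flat form of compound P C1 lines up with C4, and C7 with C6. Before the turn the angle between the two ring planes of compound P is about 80°, at the saddle point 17°, after the turn about 80°. Where C1 of compound P passes C4, the nearest approach is H8···H4 at 1.89 Å. The group joined through C1-C8 of compound P turns as well.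

Now turn to `[H]/N=C(\N)c1ccc2[nH]c(-c3cc([C@@H](CC(=O)O)C(=O)O)[cH:11][c:16](-[c:14]4[cH:12]c(F)cc[c:15]4[OH:13])[c:17]3O)nc2c1`, compound Q, and read its neighbours the same way. Next to the axis of compound Q, C17 bears a hydroxy group, C11 bears a hydrogen, C15 bears a hydroxy group and C12 bears a hydrogen. The bond C14-C16 links a ring carrying fluorine and a hydroxy group, on the C14 side, to a central phenol ring on the C16 side. That central ring holds a benzimidazole, itself carrying an amidine group, and a butanedioic acid chain attached through its second carbon. At the saddle point C15 of compound Q faces C11 and C12 faces C17. Before the turn the twist of one ring against the other of compound Q is about 55°, at the saddle point 0°, after the turn about 55°. Where C15 of compound Q passes C11, O13···H11 closes to 1.93 Å at the saddle point.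

The last drawing is `O=C(c1ccccc1)c1c[c:18](O)[c:20](-[c:22]2[cH:19]c(Cl)cc[c:25]2Cl)[c:21]([OH:23])c1`, compound R. Next to the axis of compound R, C21 bears a hydroxy group, C18 bears a hydroxy group, C25 bears a chlorine and C19 bears a hydrogen. The bond C20-C22 links a dichlorophenyl ring, through C22, to a benzene ring with hydroxy groups on both sides of C20. Across that ring from C20 sits a benzoyl group, a carbonyl joined to a phenyl ring. Swing the chlorinated ring round C20-C22 and the neighbours meet in pairs. In the flat form of compound R C21 lines up with C19, and C18 with C25. At the saddle point the angle between the two ring planes of compound R comes to 7°; it is about 75° before the turn and about 70° after the turn. Where C21 of compound R passes C19, O23···H19 closes to 1.90 Å at the saddle point.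

Each shows a biaryl-type turn through the plane. How do the barriers rank? The measure is electronic energy in the gas phase, the zero the starting form. The saddle points give a 7.6 kcal/mol barrier for compound Q and a climb of 30.6 kcal/mol to the saddle point for compound R. The remaining drawing carries a barrier of 38.3 kcal/mol for compound P. Each barrier comes from one starting conformer only. The two minima of compound P lie 0.1 kcal/mol apart, too little to call one the lower. In each molecule one way over the top was computed, and more may exist. 0.2 kcal/mol parts the two ends of compound Q, which count as level. The barriers rise in the order compound Q, compound R, compound P. 0.1 kcal/mol parts the two ends of compound R, which count as level. More than the nearest groups differs from molecule to molecule. Read the outer groups alongside the flanking ones: the fused ring and its phenyl group in compound P, the benzimidazole and acid chain in compound Q, the benzoyl group in compound R. The potential stands in for ωB97M-V/def2-TZVPD.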